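Four bonds change in `OC(O)[OH:7].C=[CH:6][CH:4]=O>>O=[CH:4][O:7]C(O)O.C=[CH2:6]`. One partner is a carbon atom bearing three hydroxyl groups, the other an aldehyde whose carbonyl carbon is joined to a vinyl group. O7-H7 breaks and C4-C6 breaks, while H7-C6 forms and O7-C4 forms; the reacting atoms close a ring of four atoms at the transition state. The products are a formate ester and ethene. In the calculation, where the path begins and where it ends, the molecules lie side by side in one complex.

Bond by bond, the Wiberg order (IAO basis, at B3LYP-D3(BJ)/def2-SVP) at the reactant end of the path, then at the transition state, then at the product end: H7-C6 0.00, 0.43, 0.94; O7-C4 0.00, 0.66, 1.16; O7-H7 0.86, 0.32, 0.00; C4-C6 1.08, 0.59, 0.00. O7-H7 is the bond of one hydroxyl group, and H7-C6 joins that hydrogen to the inner carbon of the vinyl group; of the bonds that form or break, O7-H7, which breaks, has come furthest at the transition state, 63% of its change in bond order, and H7-C6, which forms, least, 45%.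

In e, and once more in the order reactant end of the path, transition state, product end, the named atoms bear these IAO charges, at B3LYP-D3(BJ)/def2-SVP: H7 0.34, 0.31, 0.14; O7 -0.56, -0.45, -0.36; C4 0.27, 0.34, 0.41; C6 -0.17, -0.30, -0.28. C6 is the vinyl carbon next to the carbonyl carbon C4, and on the way to the transition state C6 has become more negative by 0.13 e: the largest such shift among the named atoms. O7 is the hydroxyl oxygen that ends up as the ester oxygen between two carbon atoms, and on the way to the transition state O7 has become more positive by 0.11 e: the largest such shift among the named atoms. About half of the shift in charge on the named atoms is done by the transition state. Reactant end of the path, transition state, product end: in that order, the sum of the Wiberg orders of the changing bonds that end at one atom: C6 (H7-C6 and C4-C6): 1.08, 1.02, 0.94, the transition state's neither the lowest nor the highest of the three by as much as 0.10; O7 (O7-C4 and O7-H7): 0.86, 0.98, 1.16, the transition state's neither the lowest nor the highest of the three by as much as 0.10. For this exchange of the vinyl group and the hydrogen H7 the computed result is a barrier of 63.4 kcal/mol in electronic energy above the separated molecules at ωB97M-V/def2-TZVP//B3LYP-D3(BJ)/def2-SVP in the gas phase.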